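The question is how high the barrier of this step is and how far its new bonds have come at the transition state. The forecaster could see the structures, the bonds that change, the level and the medium, and it could see no number of the calculation. The step as drawn is `CC(C)(C)[CH:4]=[C:5]=O.CC(Cl)=[C:7]=[O:6]>>C/C(Cl)=[C:7]1/[C@H:4](C(C)(C)C)[C:5](=O)[O:6]1`. As drawn, from left to right, this step is a [2+2] cycloaddition of two ketenes to a 4-alkylidene beta-lactone (the diketene type). In the labels of the drawing, partner A is `CC(C)(C)[CH:4]=[C:5]=O`, which bears C4 and C5, and partner B is `CC(Cl)=[C:7]=[O:6]`, which bears O6 and C7.

C4 bears the tert-butyl group and one hydrogen, and it is double-bonded to C5, the central carbon of partner A. C7 is double-bonded to the carbon that bears a methyl group and a chlorine, and it is also double-bonded to O6. In the drawn product, C4-C7 and C5-O6 are new bonds, C4-C5 drops to a single bond and C7-O6 drops to a single bond. The drawn product holds a four-membered ring.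

The forecaster reasoned that the step would run as a nucleophilic attack followed by ring closure. It thought that C4 would be the nucleophilic end of partner A. It also thought that C7 would be a good acceptor, because the chlorine would pull electron density from it. The forecaster expected C4-C7 to lead and C5-O6 to lag. The oxygen was expected to be only beginning to swing onto C5. For the barrier, the forecaster thought that the tert-butyl group on C4 would raise it somewhat. It reasoned that the chlorine would lower it and that the methyl group would mildly counteract the chlorine. The forecaster judged that these effects would balance out into one figure for the barrier. The forecaster expected a C4-C7 distance clearly advanced towards a bond and a C5-O6 distance that would still be long. The forecaster concluded that the transition state would be central, since one bond would be substantially formed and the other just starting.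

Now the calculation. Barriers are counted from the separated molecules; unless something else is named they are given in electronic energy, in the gas phase, at ωB97M-V/def2-TZVP//B3LYP-D3(BJ)/def2-SVP. For the whole step the calculation gives a -39.2 kcal/mol reaction energy in electronic energy between the separate, relaxed molecules of the two sides at ωB97M-V/def2-TZVP//B3LYP-D3(BJ)/def2-SVP in the gas phase. Splitting the climb into its parts, the 12.0 kcal/mol of electronic energy to distort partner A, the 29.4 kcal/mol of electronic energy to distort partner B and the electronic interaction energy of -27.9 kcal/mol between them add up to the barrier of 13.5 kcal/mol in electronic energy above the separated molecules at B3LYP-D3(BJ)/def2-SVP in the gas phase. The electronic distortion energy of partner A at B3LYP-D3(BJ)/def2-SVP in the gas phase, 12.0 kcal/mol, is smaller than that of partner B, 29.4 kcal/mol. For the height of the step the calculation arrives at a barrier of 16.6 kcal/mol in electronic energy above the separated molecules at ωB97M-V/def2-TZVP//B3LYP-D3(BJ)/def2-SVP in the gas phase. The blind forecast of 20.0 kcal/mol for the barrier in electronic energy above the separated molecules at ωB97M-V/def2-TZVP//B3LYP-D3(BJ)/def2-SVP in the gas phase was 3.4 kcal/mol too high.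

Next come the distances of the two new bonds. The optimised structure has a C4-C7 distance of 1.80 Å at the transition state. The forecast of 2.10 Å for C4-C7 was 0.30 Å too long. For the carbon-oxygen bond the same structure has a C5-O6 distance of 2.45 Å. The forecast of 2.50 Å for C5-O6 was 0.05 Å too long, which counts as a hit. The reference for these two distances is a C4-C7 distance of 1.52 Å at the product end of the path and a C5-O6 distance of 1.39 Å.

How far have the electrons and the bonds moved? Bond orders are Wiberg bond orders in the IAO basis and charges are IAO charges, at B3LYP-D3(BJ)/def2-SVP. Between the partners, partner A has given up 0.44 e of charge at the transition state and partner B has taken up 0.44 e of charge at the transition state. The gap from the HOMO of partner A to the LUMO of partner B at B3LYP-D3(BJ)/def2-SVP, 4.3 eV, is smaller than the gap from the HOMO of partner B to the LUMO of partner A at B3LYP-D3(BJ)/def2-SVP, 5.3 eV. On the oxygen, O6 carries a charge of -0.27 e on O6 at the reactant end of the path and then a charge of -0.51 e on O6 at the transition state. Its new neighbour C5 carries a charge of 0.41 e on C5 at the reactant end of the path and then a charge of 0.54 e on C5 at the transition state.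

The computed bonds come next. The two new bonds show a bond order of 0.59 for C4-C7 and a bond order of 0.11 for C5-O6. The two bonds drawn double in the partners show a bond order of 1.28 for C4-C5 and a bond order of 1.52 for C7-O6. Along the path the bonds change in one stage. In terms of progress, C4-C7 has made 59% of its change in bond order at the transition state, and C5-O6 has made 11% of its change in bond order. The two forming bonds have made 35% of their change in bond order on average. The blind forecast that the transition state would be central does not hold: the transition state is early.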